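`C=[C:1]=[N:4][C:9](N)=[C:5](C)C`

The bond to be made is C5-C1, and the bonds that change their order are C9-C5, C9-N4 and N4-C1, in this reaction: `C=[C:1]=[N:4][C:9](N)=[C:5](C)C>>C=[C:1]1[N:4]=[C:9](N)[C:5]1(C)C`. The steps of one class all share one pattern of changing bonds between the same elements; in this step a carbon-carbon bond forms, a carbon-nitrogen single bond becomes a double bond, a carbon-carbon double bond becomes a single bond and a carbon-nitrogen double bond becomes a single bond; the members are steps that start from one molecule, taken from a public data set and computed anew. The class takes in which changing bonds share an atom and leaves out all else in a structure; in size the members go up to 10 non-hydrogen atoms. The reactant is a neutral ketenimine with no formal charges in the drawing. A terminal methylene carbon is double-bonded to C1, and C1 is double-bonded to N4, so C1 stands between two double bonds and carries no hydrogen. N4 has two neighbours, C1 and C9, and no hydrogen of its own. C9 carries an amino group and is double-bonded to C5. C5 carries two methyl groups and no hydrogen. Read along the chain, C1, N4, C9 and C5 are four atoms in a row, and C1 and C5 are the two ends of that row. C5-C1 forms as a new carbon-carbon single bond. C9-C5 drops to a single bond. C9-N4 rises to a double bond. N4-C1 drops to a single bond. The product holds a new four-membered ring of C1, N4, C9 and C5, in which C1 bears the methylene as a double bond outside the ring, C9 bears the amino group and C5 bears both methyl groups. Barriers from the minimum at the reactant end of the path, in electronic energy, in the gas phase, on geometries optimised at B3LYP-D3(BJ)/def2-SVP. This step's barrier is 30.3 kcal/mol at B3LYP/def2-SVP and 29.7 kcal/mol at B3LYP-D3(BJ)/def2-SVP: it moves by -0.6 kcal/mol. That move has a median of -0.3 kcal/mol in its class (289 steps computed alike) and runs from -0.8 kcal/mol to +0.1 kcal/mol in eight of ten: this step lies inside that span. The class's median move is small, -0.3 kcal/mol, so it is the allowance that counts; the barrier at B3LYP-D3(BJ)/def2-SVP of a next step computed alike is estimated by its barrier at B3LYP/def2-SVP with the class's median added, give or take 0.5 kcal/mol: of the steps counted, eight of ten or more bear that out. With nothing added this step's barriers at B3LYP/def2-SVP and at B3LYP-D3(BJ)/def2-SVP lie 0.6 kcal/mol apart; the class's median added gives a sum of 30.0 kcal/mol, 0.3 kcal/mol away: within the allowance. This step belongs to the 289 steps counted.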